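What can be read off the drawing before any number is asked for? The reactant `CC(=O)[C:7](/[CH:2]=[CH:6]\[CH:5]=[CH2:1])=[O:8]` is an open chain. C7 is a carbonyl carbon with O8 on it, and it also bears an acetyl group, so two carbonyl groups stand side by side. From C7 the chain runs through C2, C6 and C5 to the terminal methylene carbon C1. The product `CC(=O)[C:7]1=[CH:2][CH:6]=[CH:5][CH2:1][O:8]1` is a six-membered ring that still carries the acetyl group. To get there C1-O8 forms. C1-C5, C6-C2 and C7-O8 each drop to a single bond, while C5-C6 and C2-C7 each rise to a double bond. Nothing in the drawing breaks.

What would one make of this without a computer? The forecaster reasoned that one new bond and a shift of the double bonds should go through a single maximum, and it expected no intermediate on the way. The forecaster thought that ring and open chain should lie close in energy, so it expected a transition state in the middle of the path. For the barrier the forecaster argued that bringing the chain ends together and giving up the conjugation of the carbonyl with the acetyl group would cost energy, and that the new bond would repay this only in part. It guessed a height that it thought typical of thermal closures of this kind.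

Now the questions in turn. What do the energies refer to? A convention comes in here: unless something else is named, an energy here is an electronic energy at B3LYP-D3(BJ)/def2-SVP in the gas phase, and a barrier is counted from the minimum at the reactant end of the path. What is counted as bonding between two atoms? Throughout, by bond order is meant the Wiberg bond order in the IAO basis.

Where do C1 and O8 stand at the start of the stretch that matters? In the calculation, 3% into the stretch of the path in which the bonds change, the electronic energy at B3LYP-D3(BJ)/def2-SVP in the gas phase stands at 10.2 kcal/mol above the minimum at the reactant end of the path; C1-O8 is 2.33 Å long (bond order 0.11).

How high is the top? The path passes over a barrier in electronic energy above the minimum at the reactant end of the path at B3LYP-D3(BJ)/def2-SVP in the gas phase that comes to 15.1 kcal/mol. A second level on the same geometry yields a barrier in electronic energy above the minimum at the reactant end of the path at ωB97M-V/def2-TZVP//B3LYP-D3(BJ)/def2-SVP in the gas phase that comes to 15.4 kcal/mol. On the height, then: the blind forecast of 27.0 kcal/mol for the barrier in electronic energy above the minimum at the reactant end of the path at B3LYP-D3(BJ)/def2-SVP in the gas phase was 11.9 kcal/mol too high.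

Where on the stretch does that top lie? By the computed path, the transition state comes at 43% of the stretch of the path in which the bonds change. For the new bond itself, C1-O8 reaches half of its change at 52% of that stretch. The blind forecast that the transition state would be central does not hold: judged by how far the bond changes have come, the transition state is early.

What remains to look at is the product end, and again the distance between C1 and O8 and the energy there. Close to the ring, 96% into the stretch of the path in which the bonds change, the electronic energy at B3LYP-D3(BJ)/def2-SVP in the gas phase stands at 0.3 kcal/mol below the minimum at the reactant end of the path; C1-O8 is 1.51 Å long (bond order 0.87).

Last question: is there any pause between these points? As to the course of the path, the blind forecast that the path would run in one stage holds: along the path the bonds change in one stage.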